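Both molecules on the left are the same ketene, with a methylthio group and a hydrogen on the end carbon of the ketene unit: `CS[CH:1]=[C:7]=O.CS[CH:6]=[C:3]=O>>CS[C@@H:1]1[C:7](=O)[C@H:6](SC)[C:3]1=O`. As drawn, from left to right, this step is a [2+2] cycloaddition of two ketenes to a cyclobutane-1,3-dione. In one molecule, C1 holds the sulfur and the hydrogen and is double-bonded to C7, which carries the oxygen. The other molecule repeats this arrangement, with C6 in the place of C1 and C3 in the place of C7. The new bonds join the two molecules crosswise: C1-C3 forms, linking the sulfur-bearing carbon of one molecule to the oxygen-bearing carbon of the other, and C7-C6 forms, linking the oxygen-bearing carbon of the one to the sulfur-bearing carbon of the other. C1-C7 drops to a single bond, and C6-C3 drops to a single bond. The product is a four-membered carbon ring in the order C1, C7, C6, C3: C1 and C6 stand across the ring from each other, each bearing a methylthio group and a hydrogen, and C7 and C3 are ketone carbons. Barriers from the separated molecules, in electronic energy, in the gas phase, on geometries optimised at B3LYP-D3(BJ)/def2-SVP. The barrier of this step: 18.8 kcal/mol at M06-2X/def2-TZVP; 19.0 kcal/mol at ωB97M-V/def2-TZVP; the move, +0.2 kcal/mol. Over 50 steps of the class, computed alike, that change has a median of -0.5 kcal/mol; its middle eight tenths run from -1.4 kcal/mol to +0.1 kcal/mol: this step lies over the upper end of that span. In the median the class hardly moves, by -0.5 kcal/mol: what matters is the allowance; take the barrier at M06-2X/def2-TZVP of a next step computed alike and add the median of its class; the barrier at ωB97M-V/def2-TZVP should lie within 0.9 kcal/mol of that: it held in eight of ten or more of these steps. If nothing is added, this step's barrier at M06-2X/def2-TZVP is 0.2 kcal/mol off the one at ωB97M-V/def2-TZVP; the sum with the median, 18.3 kcal/mol, is 0.7 kcal/mol off, within the allowance; on this step the median added makes the miss larger, not smaller; that allowance is the span's longer side from the median: a step can lie beyond the end nearer the median and within the allowance. This step is one of the 50 steps counted.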